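`CC[C:8](C)=[N+:2]=[N-:3].CO[C:5]#[C:4]C`

What does replacing the methoxy group on C5 by a trifluoromethyl group do to the cycloaddition of `CC[C:8](C)=[N+:2]=[N-:3]` across an alkyne, both at the barrier and at the transition state?

The diazo carbon C8 of `CC[C:8](C)=[N+:2]=[N-:3]` bears a methyl and an ethyl group, and this partner is the same in both reactions. In the two alkynes, `CO[C:5]#[C:4]C` and `C[C:4]#[C:5]C(F)(F)F`, C4 bears a methyl group. C5 bears the group that varies: it is joined to the oxygen of the methoxy group in one member and to the carbon of the trifluoromethyl group in the other. Two bonds form, C8-C5 and N3-C4, and the atoms C8, N2, N3, C4 and C5 close a five-membered ring, drawn as `CC[C@@]1(C)N=NC(C)=C1OC` and `CC[C@@]1(C)N=NC(C)=C1C(F)(F)F`. The change sits directly on an atom that gains a bond.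

From the structures the forecaster reasoned that the diazo partner would donate electrons to the alkyne, and that the barrier should fall as the alkyne became poorer in electrons. The forecaster expected the trifluoromethyl group to pull density out of the triple bond and to keep the barrier low. It reasoned that the methoxy group would push density into the triple bond, and that C8 would then have to attack a carbon made rich in electrons; this last premise is probably mistaken, since C8 attacks C5, while the methoxy group enriches the far carbon, C4. The forecaster concluded that the trifluoromethyl member would have the lower barrier, and it guessed a figure for the gap between the two.

The level is ωB97M-V/def2-TZVP//B3LYP-D3(BJ)/def2-SVP in the gas phase and the energies are given in electronic energy, unless something else is named; a barrier is counted from the complex of the two partners. The blind forecast that the trifluoromethyl member would have the lower barrier holds: the barrier in electronic energy above the complex of the two partners at ωB97M-V/def2-TZVP//B3LYP-D3(BJ)/def2-SVP in the gas phase for the trifluoromethyl member, 13.1 kcal/mol, is lower than that for the methoxy member, 15.3 kcal/mol. On the size of the gap, the blind forecast of 5.0 kcal/mol for the gap by which the trifluoromethyl member would lie below the other, both barriers taken in electronic energy above the complex of the two partners at ωB97M-V/def2-TZVP//B3LYP-D3(BJ)/def2-SVP in the gas phase, came out 2.8 kcal/mol too large. In the calculation, the barrier in electronic energy above the complex of the two partners at ωB97M-V/def2-TZVP//B3LYP-D3(BJ)/def2-SVP in the gas phase of the methoxy member lies 2.2 kcal/mol above that of the trifluoromethyl member. The calculation also shows a barrier of 14.3 kcal/mol in electronic energy above the complex of the two partners at B3LYP-D3(BJ)/def2-SVP in the gas phase for the methoxy member. Beside it stands a barrier of 11.6 kcal/mol in electronic energy above the complex of the two partners at B3LYP-D3(BJ)/def2-SVP in the gas phase for the trifluoromethyl member.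

Now to the two transition states, each with a ring of five reacting atoms. The varied group stands on C5. The next bond to ask about is C8-C5. C8-C5 at the transition state of the methoxy member, 2.24 Å, is shorter than that bond at the transition state of the trifluoromethyl member, 2.36 Å. The other forming bond is N3-C4. N3-C4 at the transition state of the trifluoromethyl member, 2.31 Å, is shorter than that bond at the transition state of the methoxy member, 2.45 Å.

For the charges and the position on the path, the bond orders are of Wiberg's kind, in the IAO basis and the charges are IAO charges, at B3LYP-D3(BJ)/def2-SVP. The transition state is early in both members. On C5, the atom that bears the varied group, the charge on C5 at the transition state of the trifluoromethyl member, -0.19 e, is more negative than that at the transition state of the methoxy member, 0.07 e. At the neighbouring alkyne carbon, the charge on C4 at the transition state of the trifluoromethyl member, 0.01 e, is more positive than that at the transition state of the methoxy member, -0.16 e. On the diazo partner, the two members are about the same in the charge on C8 and the charge on N3, all at the transition state.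

The step ends in the five-membered ring, and the reaction energy in electronic energy between the minima at the two ends of the path at ωB97M-V/def2-TZVP//B3LYP-D3(BJ)/def2-SVP in the gas phase for the trifluoromethyl member, -58.2 kcal/mol, is higher than that for the methoxy member, -63.9 kcal/mol.

Does the N3-C4 distance at the transition state go along with the barrier here?

In this pair the lower barrier in electronic energy above the complex of the two partners at ωB97M-V/def2-TZVP//B3LYP-D3(BJ)/def2-SVP in the gas phase goes with the shorter N3-C4 distance at the transition state.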